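`C[C@:9]1(C(F)(F)F)[CH:7]=[CH:3][C:5]1=O`

C9 carries a methyl group and a trifluoromethyl group, its ring neighbour C5 carries the carbonyl oxygen, and C7 and C3 each carry one hydrogen, in the step `C[C@:9]1(C(F)(F)F)[CH:7]=[CH:3][C:5]1=O>>C/[C:9](C(F)(F)F)=[CH:7]\[CH:3]=[C:5]=O`.

The step drawn here, read from left to right, is an electrocyclic ring opening of a cyclobutenone to a vinylketene.

What is each molecule? The reactant `C[C@]1(C(F)(F)F)C=CC1=O` holds a ring of four carbon atoms, with one carbon-carbon double bond and a ketone group. The product `C/C(=C\C=C=O)C(F)(F)F` is an open chain that ends in a ketene unit.

Which bonds change? C5-C9 breaks, and the ring opens there. C3-C7 drops to a single bond. C7-C9 rises to a double bond, and C5-C3 rises to a double bond. C5 then stands between C3 and the oxygen, with a double bond to each.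

What does the drawing say of the shape at C9? In the reactant C9 is a stereocentre with four different neighbours: the methyl group, the trifluoromethyl group, C7 and C5. In the product C9 is an alkene carbon, drawn with the methyl group on the side of C3 across C7-C9 and the trifluoromethyl group on the opposite side.

The geometries are those optimised in the gas phase, and a solvent model enters by single-point energies on them; as its zero a barrier has the reactant at its lowest located minimum; barriers are told in electronic energy, at B3LYP-D3(BJ)/def2-SVP. In the gas phase this step's barrier is 26.9 kcal/mol; in a conductor-like polarizable continuum model of acetonitrile it is 28.1 kcal/mol, a shift of +1.2 kcal/mol with the change of medium. In the class as counted, 919 steps, a median shift of +1.4 kcal/mol is found, and a span of +0.4 kcal/mol to +2.1 kcal/mol for eight of ten; this step belongs to those counted and lies within that span. With a further step of the class in view, the estimate of the barrier in the conductor-like model of acetonitrile is the value in the gas phase plus 1.4 kcal/mol; the margin that goes with the estimate is 1.0 kcal/mol, the farthest that the span runs from its median; the margin is as wide as the shift scatters in the class and says nothing of a model's accuracy; the margin of this class is larger than half of its median shift (1.0 kcal/mol against 1.4 kcal/mol): in eight of ten counted steps the barrier shifts the same way, by +0.4 kcal/mol at one end and +2.1 kcal/mol at the other. On the present step 26.9 kcal/mol plus 1.4 kcal/mol comes out at 28.3 kcal/mol; computed in the conductor-like model of acetonitrile, the barrier is 28.1 kcal/mol; the two lie 0.2 kcal/mol apart, inside the margin; had nothing been added, 1.2 kcal/mol would lie between the two.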